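The azide `CC[N:1]=[N+:4]=[N-:8]` carries an ethyl group on N1, N4 stands in the middle of the chain, and N8 at the other end has no substituent. The alkene `CS(=O)(=O)/[CH:5]=[CH:3]/C` has a methylsulfonyl group on C5 and a methyl group on C3, and each of these carbons also bears one hydrogen. Each end of the azide must bond to one alkene carbon, and two pairings are open.

One of them, the methylsulfonyl-bearing carbon at terminal nitrogen path, forms N1-C3 and N8-C5: `CC[N:1]=[N+:4]=[N-:8].CS(=O)(=O)/[CH:5]=[CH:3]/C>>CC[N:1]1[N:4]=[N:8][C@H:5](S(C)(=O)=O)[C@H:3]1C`. The other, the methylsulfonyl-bearing carbon at substituted nitrogen path, forms N1-C5 and N8-C3: `CC[N:1]=[N+:4]=[N-:8].CS(=O)(=O)/[CH:5]=[CH:3]/C>>CC[N:1]1[N:4]=[N:8][C@H:3](C)[C@H:5]1S(C)(=O)=O`. Either way a ring of five atoms closes, built from N1, N4, N8, C3 and C5, while N1-N4 and C3-C5 each drop to a single bond. The two products carry the same groups and differ in their placement: the methylsulfonyl group stands on the ring carbon bonded to N8 in one and on the ring carbon bonded to N1 in the other.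

From these structures the forecaster reasoned that the methylsulfonyl group would leave the alkene electron-poor, with C3 as its electron-deficient end. It reasoned that the filled orbital of the azide would have its larger lobe on N1. The dominant interaction should then be donation from the azide into the alkene, pairing N1 with C3 and N8 with C5. The forecaster expected that the methylsulfonyl-bearing carbon at terminal nitrogen path would have the lower barrier. The forecaster reasoned that both new bonds would form in a concerted, nearly synchronous fashion, and that the gap between the paths would stay short of a large one.

Unless something else is named, an energy here is an electronic energy at ωB97M-V/def2-TZVP on geometries from B3LYP-D3(BJ)/def2-SVP in the gas phase and a barrier is counted from the separated molecules. For the two barriers in the calculation, the blind forecast that the methylsulfonyl-bearing carbon at terminal nitrogen path would have the lower barrier holds: the barrier in electronic energy above the separated molecules at ωB97M-V/def2-TZVP//B3LYP-D3(BJ)/def2-SVP in the gas phase on the methylsulfonyl-bearing carbon at substituted nitrogen path, 16.8 kcal/mol, is higher than that on the methylsulfonyl-bearing carbon at terminal nitrogen path, 15.3 kcal/mol. The blind forecast of 2.5 kcal/mol for the gap by which the methylsulfonyl-bearing carbon at terminal nitrogen path would lie below the other, both barriers taken in electronic energy above the separated molecules at ωB97M-V/def2-TZVP//B3LYP-D3(BJ)/def2-SVP in the gas phase, came out 1.0 kcal/mol too large, which counts as a hit.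

Stated for the pair as computed, the methylsulfonyl-bearing carbon at terminal nitrogen path is favoured over the methylsulfonyl-bearing carbon at substituted nitrogen path, of the paths computed, and the barrier in electronic energy above the separated molecules at ωB97M-V/def2-TZVP//B3LYP-D3(BJ)/def2-SVP in the gas phase of the methylsulfonyl-bearing carbon at terminal nitrogen path lies 1.5 kcal/mol below that of the methylsulfonyl-bearing carbon at substituted nitrogen path. That verdict belongs to ωB97M-V/def2-TZVP, and some of the levels tried name a different winner.

What separates the two saddle points? Following the bonds there calls for a measure of their change: by bond order is meant the Wiberg bond order in the IAO basis, by charge the IAO charge, at B3LYP-D3(BJ)/def2-SVP. At that point the reacting atoms form a ring of five atoms on each path, and the transition state is early in both paths. The new bonds of each path can be taken in turn. N1-C3 has covered 37% of the way to its product bond order at the transition state of the methylsulfonyl-bearing carbon at terminal nitrogen path, and N8-C5 has covered 32% of the way to its product bond order. Turning to the other pairing, N1-C5 has covered 36% of the way to its product bond order at the transition state of the methylsulfonyl-bearing carbon at substituted nitrogen path, and N8-C3 has covered 43% of the way to its product bond order.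

The azide ends come next, and the two paths are about the same in the charge on N1 and the charge on N8, all at the transition state. The alkene carbons are the atoms to set side by side. The transition state of the methylsulfonyl-bearing carbon at terminal nitrogen path carries -0.41 e on C5 at the transition state of the methylsulfonyl-bearing carbon at terminal nitrogen path and -0.06 e on C3. Its counterpart on the methylsulfonyl-bearing carbon at substituted nitrogen path carries -0.35 e on C5 at the transition state of the methylsulfonyl-bearing carbon at substituted nitrogen path and -0.12 e on C3.

Beyond the transition states lie the two products, and the reaction energy in electronic energy between the separate, relaxed molecules of the two sides at ωB97M-V/def2-TZVP//B3LYP-D3(BJ)/def2-SVP in the gas phase on the methylsulfonyl-bearing carbon at substituted nitrogen path, -32.5 kcal/mol, and that on the methylsulfonyl-bearing carbon at terminal nitrogen path, -32.8 kcal/mol, are about the same. Finally, those two saddle points can be taken at the level used for their geometries: the barrier in electronic energy above the separated molecules at B3LYP-D3(BJ)/def2-SVP in the gas phase on the methylsulfonyl-bearing carbon at substituted nitrogen path, 7.5 kcal/mol, and that on the methylsulfonyl-bearing carbon at terminal nitrogen path, 7.8 kcal/mol, are about the same.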